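`[Pd+:3](<-[P:2](C(C)(C)C)(C(C)(C)C)C(C)(C)C)(<-[OH:1][B-:5](O)(O)[c:6]1ccc(cc1)F)[c:4]1nnc(c2ccccc21)N/N=C(\C)c1cccc(c1)[N+](=O)[O-]`

I start with the two aryl groups. One sits on palladium through C4. It is a phthalazine, a benzene ring fused to a six-membered ring with two adjacent nitrogens. The other sits on boron through C6. It is a fluorophenyl ring, with fluorine across the ring from C6. `[Pd+:3](<-[P:2](C(C)(C)C)(C(C)(C)C)C(C)(C)C)(<-[OH:1][B-:5](O)(O)[c:6]1ccc(cc1)F)[c:4]1nnc(c2ccccc21)N/N=C(\C)c1cccc(c1)[N+](=O)[O-]>>[Pd:3]([c:4]1nnc(N/N=C(\C)c2cc([N+](=O)[O-])ccc2)c2ccccc21)(<-[OH:1][B:5](O)O)(<-[P:2](C(C)(C)C)(C(C)(C)C)C(C)(C)C)[c:6]1ccc(F)cc1` I read the phthalazine first. Across its nitrogen ring from C4 hangs a hydrazone arm, and the imine carbon of that arm carries a methyl group and a nitrophenyl ring. Now boron. B5 holds C6, O1 and two hydroxyl groups, and it carries the negative charge. O1 gives both electrons to palladium, which carries the positive charge. In my drawing O1 links the metal to boron.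

As drawn, the step is a transmetalation from boron to palladium. I look for the group in motion. C6 leaves B5 for Pd3. After the step both aryl groups sit on palladium, and boron holds three oxygens. I need numbers for the shape. Both geometries and energies rest on a neural network potential named OrbMol v2. What else sits on the metal? Pd3 carries tri-tert-butylphosphine through P2. Where is C6 before anything moves? The drawing leaves it out, but C6 bridges B5 and Pd3 from the start. How far is C6 from the metal along the way? Before the step Pd3-C6 is 2.35 Å, at the transition state 2.15 Å, after the step 2.04 Å. What happens on the boron side? C6-B5 is 1.66 Å before the step and 2.03 Å at the saddle point. What does the angle at C6 do? The angle Pd3-C6-B5 is 83° before the step and 76° at the saddle point. How do the atoms on the metal stand at the top of the path? At the transition state the four atoms on Pd3 pair off, C6 across from P2 and O1 across from C4. The angle P2-Pd3-C6 is 175° in the transition state and 176° after the step. What about the bond to phosphorus? Pd3-P2 passes from 2.34 Å before the step to 2.39 Å in the transition structure and to 2.46 Å after the step. And the bond to the phthalazine? Pd3-C4 moves from 1.96 Å before the step to 1.96 Å in the transition state and to 1.97 Å after the step. I note where the numbers come from. The potential aims to copy ωB97M-V with def2-TZVPD. What does the move cost? Barriers start from the starting form, as gas-phase electronic energy. I read a climb of 10.8 kcal/mol to the saddle point. The barrier is that of a single starting conformer. Where does the path end? The second minimum sits 1.5 kcal/mol below the first. From that end I read a barrier of 12.3 kcal/mol for the way back. Only this step of the coupling was computed, starting from the bound boronate.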